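`COC(=O)C[CH-:8][S@@+:4](C)[C:1](C)(C)[CH3:7]>>COC(=O)C[CH2:8][S:4]C.C[C:1](C)=[CH2:7]`

`C[S@+:4]([CH-:8]C1CC1)[C:1](C)(C)[CH3:7]>>C[S:4][CH2:8]C1CC1.C[C:1](C)=[CH2:7]`

The pair shown is made of two reactions of a single class: each time, from left to right as drawn, an alpha',beta elimination of a free sulfonium ylide over five centres, the ylide carbon taking the beta hydrogen, giving an alkene and a sulfide.

Both reactions have a tert-butyl group and a methyl group on the sulfur S4, and both give the same alkene, isobutene. Each left-hand side is a single molecule. In it, S4 bears a formal positive charge and is bonded to the methyl group, to C1 of the tert-butyl group, and to C8, which bears a formal negative charge. H7 stands on C7, one of the three methyl carbons of the tert-butyl group. Each right-hand side is two neutral molecules: isobutene, made up of C1, C7 and the other two methyl carbons, and a sulfide, in which S4 links the methyl group to C8. The right-hand side has a new H7-C8 bond, and C7-C1 rises to a double bond. The H7-C7 and C1-S4 bonds are gone. The one group that is changed is the substituent on C8, an atom whose bonds change. It is a (methoxycarbonyl)methyl group in the (methoxycarbonyl)methyl member and a cyclopropyl group in the cyclopropyl member. On the left-hand side it stands on C8, next to S4. On the right-hand side it stands on C8 of the sulfide. In the (methoxycarbonyl)methyl member, a methylene carbon joins C8 to the ester group, whose carbonyl carbon is two bonds from C8.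

The four numbers rest on the structures optimised at B3LYP-D3(BJ)/def2-SVP, on which the harmonic frequencies are computed at the same level; two reaction energies within 1.0 kcal/mol of each other are too close to call; otherwise the more negative one is named as the lower; a reaction energy is, for both members, the difference between the separate, relaxed molecules of the two sides, left-hand side subtracted from right-hand side; only the kind of energy changes; level and medium stay B3LYP-D3(BJ)/def2-SVP and the gas phase; the conditions behind a free energy are an ideal gas at 1 atm for each molecule, and 298.15 K; both reactions split one molecule into two; the entropy gained with the new free motion enters only the free energy, with a minus sign.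

In electronic energy the reaction energy of the (methoxycarbonyl)methyl member is -29.9 kcal/mol and that of the cyclopropyl member -31.1 kcal/mol: the cyclopropyl member is lower in reaction energy by 1.2 kcal/mol.

In free energy, -42.9 kcal/mol is computed as the reaction energy of the (methoxycarbonyl)methyl member, -44.5 kcal/mol as that of the cyclopropyl member; the two differ by 1.6 kcal/mol, with the cyclopropyl member the lower.

On paper, the cyclopropyl member's reaction forwards and the (methoxycarbonyl)methyl member's backwards add up to an exchange, whose energy is the cyclopropyl member's reaction energy less the (methoxycarbonyl)methyl member's.

The shifts from electronic energy to free energy are -13.0 kcal/mol (the (methoxycarbonyl)methyl member) and -13.4 kcal/mol (the cyclopropyl member); the difference between the two changes by 0.4 kcal/mol, from -1.2 kcal/mol to -1.6 kcal/mol.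

In this class, where 45 pairs of 38 reactions are counted, the median shift of a reaction energy is 13.4 kcal/mol in size, the median change of a difference 0.4 kcal/mol; eight in ten differences change by 0.9 kcal/mol or less; a lower member is named in electronic energy in 33 pairs; in free energy that member stays lower in 31, gives way in none, and the call is too close in 2; this pair was itself counted for the class.

In the case of one more pair from this class, take the difference as it stands in electronic energy and use that value in free energy: eight pairs out of ten stay within 0.9 kcal/mol; the lower member stays the lower in 31 of 33 pairs that can be ranked; one reaction energy alone shifts by 13.4 kcal/mol in the median, at least double the 0.4 kcal/mol of a difference; agreement between the two settings is counted; the accuracy of the harmonic treatment is a separate matter.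

Held against that rule, this pair's difference changes by 0.4 kcal/mol, within the rule's 0.9 kcal/mol; the ranking is the same both times: the cyclopropyl member lies lower in electronic energy and in free energy.

How often such an estimate holds was counted on some computed cases of the class; for further cases it may hold less often.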